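The bonds that have to be made and broken, named by their atom labels, stand in the reaction as drawn: `CC(C)(C)/[N:3]=[C:5](\C)[N-:6][N+:8]#[C:4]C>>CC(C)(C)[n:3]1[c:4](C)[n:8][n:6][c:5]1C`. The step drawn here, read from left to right, is a ring closure of an N-imidoyl nitrile imine to a 4H-1,2,4-triazole. The left side is one open-chain molecule, with a formal negative charge on N6 and a formal positive charge on N8. The right side is one neutral molecule with a five-membered ring of three nitrogen atoms and two carbon atoms, and it carries no formal charge. C4-N3 is the new bond on the product side, and it joins N3, the imine nitrogen, to C4, the carbon at the end of the nitrile imine unit. No link between two atoms is gone; the other changes in the drawing are changes of bond multiplicity. With the ring written in localized double bonds, C5-N3 drops to a single bond, N6-C5 rises to a double bond, and C4-N8, a triple bond on the left, is a double bond on the right. N3 carries a tert-butyl group, while C4 and C5 each carry a methyl group. As drawn, the tert-butyl group and the methyl group on C5 stand on the same side of the C5-N3 double bond, with N6 on the opposite side. Both reaction energies are differences between the reactant and the product, each at its lowest located minimum, product side less reactant side; the class is one in which one molecule becomes another; energies, geometries and harmonic frequencies alike come from B3LYP-D3(BJ)/def2-SVP, gas phase; free energies are for ideal gases at 298.15 K, each species at 1 atm. The electronic reaction energy of this step, -53.3 kcal/mol, becomes -46.4 kcal/mol in free energy: the correction amounts to +6.9 kcal/mol. This correction is made of +2.0 kcal/mol in zero-point energy and thermal enthalpy and +4.9 kcal/mol in the entropy term. Over 14,077 computed steps of every class in which one molecule becomes another (up to 26 non-hydrogen atoms), around a median of 0.0 kcal/mol, four in five of the corrections lie from -1.7 kcal/mol to +2.8 kcal/mol; for any such step of a class not counted here the electronic reaction energy stands as the estimate; margin 2.8 kcal/mol. Counting this class alone, 33 steps give a median correction of +4.6 kcal/mol, four in five between +4.1 kcal/mol and +6.1 kcal/mol; this step's own correction lies over that range. Knowing the class sharpens the estimate: add 4.6 kcal/mol to the electronic reaction energy of a further step to reach the one in free energy, margin 1.5 kcal/mol, that range's farthest reach from its median; the two margins come from how far the corrections scatter; the error of the level itself is in neither. This step by the coarser rule: -53.3 kcal/mol unchanged, against -46.4 kcal/mol from the calculation, a gap of 6.9 kcal/mol, outside that rule's margin of 2.8 kcal/mol. By the class's median, -53.3 kcal/mol plus 4.6 kcal/mol, the estimate for this step is -48.7 kcal/mol: a gap of 2.3 kcal/mol to the computed -46.4 kcal/mol, outside the class's margin of 1.5 kcal/mol; the nearer estimate is the class's.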